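`C#C[CH2:7][NH:4][CH:3]=O`

Let us start with the ring in which the bonds change: at the saddle point the reacting atoms C7, H7 and N4 form a ring of three atoms. We draw the reactant, `C#C[CH2:7][NH:4][CH:3]=O`, and read it from left to right. An ethynyl group sits on C7, C7 carries H7, N4 is the neighbour of C7, and N4 is bonded to the formyl carbon C3. The product is `C#C[CH-:7][NH2+:4][CH:3]=O`. The hydrogen has moved from one atom to the atom next door. C7-H7 breaks. N4-H7 forms. As drawn, C7 ends with a negative formal charge and N4 with a positive one, so the step makes two opposite charges on adjacent atoms out of a neutral molecule. The whole step on the board is `C#C[CH2:7][NH:4][CH:3]=O>>C#C[CH-:7][NH2+:4][CH:3]=O`.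

What do we want to know about it? How high is the climb to that three-membered arrangement? And how does the number move when we keep the geometries and change the level of theory? We have the saddle point and the minima on both sides optimised at one level, and every other level is a single point on those geometries.

Before any energy goes on the board, we fix our convention: the level is B3LYP-D3(BJ)/def2-SVP in the gas phase and the energies are given in electronic energy, unless something else is named; a barrier is counted from the minimum at the reactant end of the path.

Now the barriers. We take the geometry's own level, then the other two functionals one after another. The calculation gives a barrier of 86.8 kcal/mol in electronic energy above the minimum at the reactant end of the path at B3LYP-D3(BJ)/def2-SVP in the gas phase. For the same hydrogen shift the calculation then gives a barrier of 88.2 kcal/mol in electronic energy above the minimum at the reactant end of the path at M06-2X/def2-TZVP//B3LYP-D3(BJ)/def2-SVP in the gas phase. The third entry in our column is a barrier of 88.1 kcal/mol in electronic energy above the minimum at the reactant end of the path at ωB97M-V/def2-TZVP//B3LYP-D3(BJ)/def2-SVP in the gas phase.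

Next we ask where the path ends. What does the charge-separated product cost against the neutral reactant? Here the calculation gives a reaction energy of 76.6 kcal/mol in electronic energy between the minima at the two ends of the path at B3LYP-D3(BJ)/def2-SVP in the gas phase. Beside it we write a reaction energy of 76.9 kcal/mol in electronic energy between the minima at the two ends of the path at M06-2X/def2-TZVP//B3LYP-D3(BJ)/def2-SVP in the gas phase. The calculation also gives a reaction energy of 77.0 kcal/mol in electronic energy between the minima at the two ends of the path at ωB97M-V/def2-TZVP//B3LYP-D3(BJ)/def2-SVP in the gas phase.

That leaves the shifts against the geometry's own level, in the same order of levels. As the calculation has it, going from B3LYP-D3(BJ)/def2-SVP to M06-2X/def2-TZVP//B3LYP-D3(BJ)/def2-SVP, in electronic energy in the gas phase, raises the barrier, counted from the minimum at the reactant end of the path, by 1.4 kcal/mol. For the other functional, going from B3LYP-D3(BJ)/def2-SVP to ωB97M-V/def2-TZVP//B3LYP-D3(BJ)/def2-SVP, in electronic energy in the gas phase, raises the barrier, counted from the minimum at the reactant end of the path, by 1.4 kcal/mol.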